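`CC(C)[S@:9](=[O:2])[S:8][CH2:5]c1ccccc1`

An isopropyl group sits on S9. That sulfur also carries O2, drawn with a double bond, and S8, drawn with a single bond, and it is a stereocentre as drawn. S8 is bonded in turn to C5, a carbon that bears a phenyl group and two hydrogens, one of which is named H5. The isopropyl and phenyl groups stay on their atoms throughout the drawing.

The reaction as drawn is `CC(C)[S@:9](=[O:2])[S:8][CH2:5]c1ccccc1>>CC(C)[S:9][OH:2].c1ccc([CH:5]=[S:8])cc1`. As drawn, from left to right, this step is a syn elimination of a thiosulfinate over five centres, giving a thiocarbonyl compound and a sulfenic acid. One molecule gives two: S9 keeps its isopropyl group and ends up with O2 and H5 in a chain of single bonds, while C5 keeps its phenyl group and its other hydrogen and stays bonded to S8. H5-O2 forms, H5-C5 breaks and S8-S9 breaks. C5-S8 rises to a double bond, and S9-O2 drops to a single bond. In the reactant O2, S9, S8, C5 and H5 form a chain with O2 and H5 at its two ends. At the transition state these reacting atoms form a ring of five atoms.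

Energies and bond orders come in from here on. For the energies, unless the sentence names something else, read every energy as electronic energy at B3LYP-D3(BJ)/def2-SVP in the gas phase and every barrier as measured from the minimum at the reactant end of the path. For the bonds, the bond orders are of Wiberg's kind, in the IAO basis. The path runs in one stage. The atoms to look at are H5, with C5 on one side and O2 on the other, and then S8 and S9. 24% into the stretch of the path in which the bonds change, the electronic energy at B3LYP-D3(BJ)/def2-SVP in the gas phase stands at 7.6 kcal/mol above the minimum at the reactant end of the path; H5-O2 is 1.72 Å long (bond order 0.11), H5-C5 is 1.12 Å long (0.81), S8-S9 is 2.44 Å long (0.64).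

Where on the path does the transition state lie? 50% of the stretch of the path in which the bonds change lies before the transition state. The height of that point in the calculation is a barrier of 15.7 kcal/mol at B3LYP-D3(BJ)/def2-SVP in the gas phase, in electronic energy, above the minimum at the reactant end of the path. Beside it stands a barrier of 26.2 kcal/mol at ωB97M-V/def2-TZVP//B3LYP-D3(BJ)/def2-SVP in the gas phase, in electronic energy, above the minimum at the reactant end of the path.

And how far have the three drawn bonds changed there? The three forming and breaking bonds have made 52% of their change in bond order at the transition state, on average: by that measure (under 40% early, over 60% late) it is central; where it lies on the way, in per cent of the stretch, is another measure.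

Which of the two bonds to H5 is further along at the transition state? At the transition state, H5-C5 and H5-O2 are about equally far along.

Do H5-C5 and H5-O2 change together, or one after the other? Along the path H5-C5 and H5-O2 change together. In numbers, H5-O2 has made half of its change by 49% of the stretch of the path in which the bonds change, and H5-C5 has made half of its change by 49% of that stretch. And where does S8-S9 stand on that same measure? S8-S9 has made half of its change by 51% of that stretch.

Now look again at H5, between C5 and O2, and at S8-S9. 77% into the stretch of the path in which the bonds change, the electronic energy at B3LYP-D3(BJ)/def2-SVP in the gas phase stands at 8.7 kcal/mol above the minimum at the reactant end of the path; H5-O2 is 1.00 Å long (bond order 0.76), H5-C5 is 1.82 Å long (0.10), S8-S9 is 2.67 Å long (0.24). The path goes on beyond the point at 77% of that stretch: the energy there is still 3.2 kcal/mol above the minimum at the product end of the path. The step comes with a 5.5 kcal/mol reaction energy at B3LYP-D3(BJ)/def2-SVP in the gas phase, in electronic energy, between the minima at the two ends of the path. Oxidised sulfur needs a larger basis than def2-SVP. With the geometries unchanged, a better level, ωB97M-V/def2-TZVP, gives this step a reaction energy of +15.9 kcal/mol.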